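Look at the two molecules as drawn before you think about any energy. The first is `[CH:1]#[N+:7][O-:9]`: three heavy atoms in a row, C1 carrying one hydrogen, N7 with a formal positive charge, O9 with a formal negative charge. The second is `COC(=O)[C:3](Cl)=[CH2:5]`. Which groups sit on its reacting carbons? C3 carries a chlorine atom and the methyl ester group, while C5 is a plain methylene end with two hydrogens.

Now read the product, `COC(=O)[C@:3]1(Cl)[O:9][N:7]=[CH:1][CH2:5]1`. C1-C5 forms and O9-C3 forms, so a ring closes. The oxygen end has gone to the carbon with the chlorine and the ester, and the carbon end to the methylene. C5-C3 drops to a single bond, and C1-N7 drops from a triple to a double bond. At the saddle point the reacting atoms form a ring of five atoms, and the ester carbonyl group is s-cis to the reacting C5-C3 double bond.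

How high is the barrier? You have to ask a second question at once: the barrier in which kind of energy? One saddle point can carry several correct numbers. Let us fix a convention: what follows is electronic energy at ωB97M-V/def2-TZVP on geometries from B3LYP-D3(BJ)/def2-SVP in the gas phase wherever nothing else is named, with each barrier counted from the separated molecules.

For the bare climb the calculation finds a barrier of 12.4 kcal/mol in electronic energy above the separated molecules at ωB97M-V/def2-TZVP//B3LYP-D3(BJ)/def2-SVP in the gas phase.

What comes next on the ladder? Zero-point energy: going from electronic energy to electronic energy with zero-point energy at B3LYP-D3(BJ)/def2-SVP in the gas phase raises the barrier, counted from the separated molecules, by 1.3 kcal/mol. With that correction you have a barrier of 13.7 kcal/mol in electronic energy with zero-point energy above the separated molecules at ωB97M-V/def2-TZVP//B3LYP-D3(BJ)/def2-SVP in the gas phase.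

Then enthalpy. The enthalpy of activation is the difference in heat content between the saddle point and the starting molecules, thermal terms included. Here going from electronic energy to enthalpy at B3LYP-D3(BJ)/def2-SVP in the gas phase moves the barrier, counted from the separated molecules, by 0.4 kcal/mol, which counts as about the same.

And free energy? Computed in the harmonic picture, going from electronic energy to free energy (harmonic, 1 atm) at B3LYP-D3(BJ)/def2-SVP in the gas phase raises the barrier, counted from the separated molecules, by 12.3 kcal/mol. The same saddle point now carries a barrier of 24.7 kcal/mol in free energy (harmonic, 1 atm) above the separated molecules at ωB97M-V/def2-TZVP//B3LYP-D3(BJ)/def2-SVP in the gas phase.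

Does the handling of the low modes matter? Treated after Grimme, the step shows a barrier of 25.0 kcal/mol in free energy (low modes after Grimme, 1 atm) above the separated molecules at ωB97M-V/def2-TZVP//B3LYP-D3(BJ)/def2-SVP in the gas phase.

One choice remains, the standard state. In the harmonic picture the step has a barrier of 22.8 kcal/mol in free energy (harmonic, 1 M) above the separated molecules at ωB97M-V/def2-TZVP//B3LYP-D3(BJ)/def2-SVP in the gas phase. With both changes made at once, you arrive at a barrier of 23.1 kcal/mol in free energy (low modes after Grimme, 1 M) above the separated molecules at ωB97M-V/def2-TZVP//B3LYP-D3(BJ)/def2-SVP in the gas phase.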